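`CC(C)(C)O[C@H:1]1[CH:9]=[CH:6][CH2:4]1>>CC(C)(C)O/[CH:1]=[CH:9]/[CH:6]=[CH2:4]`

`Clc1ccc([C@H:1]2[CH:9]=[CH:6][CH2:4]2)cc1>>Clc1ccc(/[CH:1]=[CH:9]/[CH:6]=[CH2:4])cc1`

Read from left to right, both reactions drawn here are of one class: each is an electrocyclic ring opening of a cyclobutene.

Swap one group on C1 and you go from the tert-butoxy member to the 4-chlorophenyl member; the rest of the reacting skeleton is drawn alike in both. Each starting material is a cyclobutene: a ring of four carbon atoms with one double bond in it. Going round the ring, the atoms run C1, C9, C6, C4, and the double bond sits between C9 and C6. C4 is a plain methylene, and C1 carries one hydrogen and the group. The bond changes are the same in both reactions. C1-C4 breaks. No bond forms between atoms that were apart. C1-C9 rises to a double bond, C6-C4 rises to a double bond, and C9-C6 drops to a single bond. The changed group sits directly on C1, an atom of the bond that breaks. In the tert-butoxy member it is tied to C1 through oxygen, and that oxygen carries a tert-butyl group. In the 4-chlorophenyl member C1 is tied directly to a carbon of a benzene ring, with chlorine on the ring carbon opposite. Opening the ring gives an open four-carbon chain with two double bonds, a diene, with C4 as its methylene end and the group on its other end, C1: a tert-butyl dienyl ether from the tert-butoxy member, an aryl diene from the 4-chlorophenyl member.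

The numbers compared are electronic energies in the gas phase; two barriers that lie 1.0 kcal/mol or less apart count as too close to call; no structure is optimised anew for either level: the geometries are those of B3LYP-D3(BJ)/def2-SVP; a barrier means, for both members, the height above the reactant at its lowest located minimum.

For the tert-butoxy member the barrier at B3LYP/def2-SVP is 23.3 kcal/mol, for the 4-chlorophenyl member it is 27.2 kcal/mol; the tert-butoxy member's is the lower by 3.9 kcal/mol.

At B3LYP-D3(BJ)/def2-SVP the barrier is 23.4 kcal/mol for the tert-butoxy member and 27.3 kcal/mol for the 4-chlorophenyl member; between the two lies a gap of 3.9 kcal/mol, the tert-butoxy member being the lower.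

Going from B3LYP/def2-SVP to B3LYP-D3(BJ)/def2-SVP, the barrier of the tert-butoxy member moves by +0.1 kcal/mol, that of the 4-chlorophenyl member by +0.1 kcal/mol; the gap, the 4-chlorophenyl member's barrier less the tert-butoxy member's, stays at +3.9 kcal/mol: unchanged to the tenth.

Over 177 counted pairs, made of 120 reactions of this class, by size, the median move is 0.7 kcal/mol for a barrier and 0.1 kcal/mol for a gap, and eight gaps of ten move by 0.8 kcal/mol or less; of the 113 pairs whose gap is called at B3LYP/def2-SVP, the order at B3LYP-D3(BJ)/def2-SVP is the same in 107, the reverse in none and too close to call in 6; this pair is one of those counted.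

As for a further pair of this class, the gap at B3LYP/def2-SVP stands for the gap at B3LYP-D3(BJ)/def2-SVP, give or take 0.8 kcal/mol in eight cases of ten; a single barrier is another matter: its median move, 0.7 kcal/mol, is at least twice the gap's, 0.1 kcal/mol; none of these numbers says how accurate either level is.

Here the gap moves by 0.0 kcal/mol, which is within the allowance of 0.8 kcal/mol; and the order stands: the lower barrier is the tert-butoxy member's at B3LYP/def2-SVP and at B3LYP-D3(BJ)/def2-SVP.

How often such an estimate holds was counted on some computed cases of the class; for further cases it may hold less often.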